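In `c1ccc([N+:3](=[CH2:2])[O-:1])cc1` the nitrogen N3 carries a phenyl group and is bonded to O1 and to the methylene end C2. In `c1coc(C[C:4]#[CH:9])n1` the terminal carbon C9 carries a hydrogen, and C4 carries a methylene group that links it to an oxazole ring. The step as drawn is `c1ccc([N+:3](=[CH2:2])[O-:1])cc1.c1coc(C[C:4]#[CH:9])n1>>c1ccc([N:3]2[CH2:2][C:4](Cc3ncco3)=[CH:9][O:1]2)cc1`.

As drawn, from left to right, this step is a 1,3-dipolar cycloaddition of a nitrone to an alkyne.

What must change? Two bonds form, C2-C4 and O1-C9. C2-N3 drops to a single bond. C4-C9 is drawn triple on the left and double on the right. The drawn product holds a five-membered ring of N3, C2, C4, C9 and O1.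

What would one foresee from these structures alone? The forecaster judged neither partner to be activated. The forecaster reasoned that a lone alkyl substituent would leave the frontier orbitals of the alkyne unlowered. It argued that the phenyl group on nitrogen would stabilise the dipole and raise the barrier. The forecaster expected the remote oxazolylmethyl group to have small effect. The forecaster concluded that the barrier should be that of an unactivated pair.

The forecaster reasoned that the triple bond and the nitrone pi system would be traded for two new sigma bonds and a ring double bond. It thought that the pi energy held in the triple bond would make the step strongly downhill. It reasoned that leaving out vibrational corrections should push the value further down.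

How high is the saddle point? Unless the sentence names something else, read every energy as electronic energy at ωB97M-V/def2-TZVP on geometries from B3LYP-D3(BJ)/def2-SVP in the gas phase and every barrier as measured from the separated molecules. The calculation arrives at a barrier that comes to 8.2 kcal/mol above the separated molecules, in electronic energy at ωB97M-V/def2-TZVP//B3LYP-D3(BJ)/def2-SVP in the gas phase. The blind forecast of 17.5 kcal/mol for the barrier in electronic energy above the separated molecules at ωB97M-V/def2-TZVP//B3LYP-D3(BJ)/def2-SVP in the gas phase came out 9.3 kcal/mol too high.

Is the pair of separated molecules the sole starting point? The two partners also meet in a complex, and that zero yields a barrier that comes to 16.9 kcal/mol above the complex of the two partners, in electronic energy at ωB97M-V/def2-TZVP//B3LYP-D3(BJ)/def2-SVP in the gas phase.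

How far apart do the two zeros lie? Counted from the complex of the two partners the barrier in electronic energy at B3LYP-D3(BJ)/def2-SVP in the gas phase is 11.0 kcal/mol higher than counted from the separated molecules. The depth of the complex is no sharp number here: in a double-zeta basis close partners borrow each other's basis functions, and that lowers both the complex and the transition state by a few kcal/mol against the separated molecules.

What do other levels make of the same geometries? The barrier in electronic energy above the separated molecules in the gas phase, always with the saddle point and the minima on both sides as optimised at B3LYP-D3(BJ)/def2-SVP, comes to 2.4 kcal/mol at B3LYP-D3(BJ)/def2-SVP, 5.8 kcal/mol at PBE0-D3(BJ)/def2-TZVP, 4.9 kcal/mol at ωB97X-D/def2-SVP and 8.2 kcal/mol at ωB97M-V/def2-TZVP. Taking the geometry's own level as the reference, going from B3LYP-D3(BJ)/def2-SVP to PBE0-D3(BJ)/def2-TZVP//B3LYP-D3(BJ)/def2-SVP, in electronic energy in the gas phase, raises the barrier, counted from the separated molecules, by 3.4 kcal/mol. On that same reference, going from B3LYP-D3(BJ)/def2-SVP to ωB97X-D/def2-SVP//B3LYP-D3(BJ)/def2-SVP, in electronic energy in the gas phase, raises the barrier, counted from the separated molecules, by 2.5 kcal/mol.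

Where does the step lead?

The path ends with a reaction energy of -45.5 kcal/mol between the minima at the two ends of the path, in electronic energy at ωB97M-V/def2-TZVP//B3LYP-D3(BJ)/def2-SVP in the gas phase.

The geometry's own level has a reaction energy of -45.2 kcal/mol between the minima at the two ends of the path, in electronic energy at B3LYP-D3(BJ)/def2-SVP in the gas phase.

The full count shows a reaction energy of -54.2 kcal/mol between the separate, relaxed molecules of the two sides, in electronic energy at ωB97M-V/def2-TZVP//B3LYP-D3(BJ)/def2-SVP in the gas phase.

The blind forecast of -41.0 kcal/mol for the reaction energy in electronic energy between the separate, relaxed molecules of the two sides at ωB97M-V/def2-TZVP//B3LYP-D3(BJ)/def2-SVP in the gas phase came out 13.2 kcal/mol too high.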